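`C1=[N:2][CH2:1][CH2:6]O1`

The drawing shows the reacting atoms C1 and C6 bonded to each other in a ring, with N2 next to C1 and the ring oxygen next to C6: `C1=[N:2][CH2:1][CH2:6]O1>>C(O[CH3:6])=[N+:2]=[CH-:1]`. In this step a carbon-hydrogen bond forms, a carbon-carbon bond breaks, a carbon-hydrogen bond breaks and a carbon-nitrogen single bond becomes a double bond; the steps of its class, steps that start from one molecule, taken from two public data sets and computed anew, all share this pattern of bonds between the same elements. In the steps of one class the same bonds change and the same ones share an atom; the members have at most 10 non-hydrogen atoms.

The reactant `C1=[N:2][CH2:1][CH2:6]O1` is a neutral five-membered ring. Its fifth atom, a carbon with one hydrogen, sits between the oxygen and N2 and has a double bond to N2. C1 bears H1 and one further hydrogen and has a single bond to N2, while C6 bears two hydrogens. H1 changes partner: the C1-H1 bond breaks and the C6-H1 bond forms. In the same step the C6-C1 bond breaks, which opens the ring, and C1-N2 rises to a double bond. At the saddle point C1, C6 and H1 form a ring of three atoms, and N2 lies outside it. In the product `[CH-:1]=[N+:2]=CO[CH3:6]`, C6 is the methyl part of a new methoxy group, with the former H1 as its third hydrogen. C1 is now a chain end with one hydrogen and a formal negative charge, and N2 bears a formal positive charge.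

The two barriers told here count from the minimum at the reactant end of the path; in this class one molecule passes through the saddle point; all at B3LYP-D3(BJ)/def2-SVP, geometries and harmonic frequencies too, as an ideal gas at 298.15 K and 1 atm. To reach a free energy of activation the electronic barrier is corrected for zero-point energy, for thermal enthalpy and, through minus the temperature times its change, for entropy. This step has an electronic barrier of 75.1 kcal/mol; in free energy it stands at 69.8 kcal/mol: a correction of -5.3 kcal/mol. In the 89 steps counted for this class the median correction is -5.5 kcal/mol, four in five from -6.4 kcal/mol to -4.3 kcal/mol; this step's correction lies inside that range. On a further step of the class take 5.5 kcal/mol off the electronic barrier and keep a margin of 1.2 kcal/mol: that held in at least four of five counted steps. On this step the rule predicts 69.6 kcal/mol, the calculation finds 69.8 kcal/mol, 0.2 kcal/mol away, inside the margin. With the geometries unchanged, a better level, ωB97M-V/def2-TZVP, gives this step an electronic barrier of 85.8 kcal/mol.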